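`[H]/N=[CH:4]\[O:5][CH:9]=O`

Groups at the reacting atoms, as drawn: C4 carries one hydrogen and a double bond to an imine nitrogen, C9 carries H9 and a double bond to a carbonyl oxygen, and O5 bridges C4 and C9 in `[H]/N=[CH:4]\[O:5][CH:9]=O>>O=[C:9]=[O:5].N=[CH2:4]`. The steps of one class all share one pattern of changing bonds between the same elements; in this step a carbon-hydrogen bond forms, a carbon-hydrogen bond breaks, a carbon-oxygen bond breaks and a carbon-oxygen single bond becomes a double bond; the members are steps that start from one molecule, taken from two public data sets and computed anew. Membership goes by the changing bonds and by which of them share an atom, not by what else the molecule bears; the largest member has 9 non-hydrogen atoms. The reactant is a single open chain of five non-hydrogen atoms, running nitrogen, C4, O5, C9, carbonyl oxygen, with no ring and no formal charge. Its third hydrogen sits on the nitrogen. H9 is the hydrogen that changes partner: C9-H9 breaks and C4-H9 forms, carrying it from one end of the O5 bridge to the other. C4-O5 breaks too, which cuts the chain in two, and C9-O5 rises to a double bond. At the saddle point C4, O5, C9 and H9 form a ring of four atoms. One molecule gives two, carbon dioxide `O=[C:9]=[O:5]` and methanimine `[CH2:4]=N`: C9 now bears two double bonds to oxygen and no hydrogen, and C4 bears two hydrogens and no oxygen. Geometries from B3LYP-D3(BJ)/def2-SVP; on them electronic energies in the gas phase, barriers from the minimum at the reactant end of the path. From M06-2X/def2-TZVP to ωB97M-V/def2-TZVP this step's barrier goes from 64.0 kcal/mol to 61.6 kcal/mol: by -2.4 kcal/mol. The class's own record, 64 steps computed alike: a median move of -2.3 kcal/mol, eight of ten from -2.9 kcal/mol to -1.5 kcal/mol: this step lies inside that span. A next step of this class computed alike: its barrier at M06-2X/def2-TZVP plus the class's median, give or take 0.8 kcal/mol, is what to expect at ωB97M-V/def2-TZVP: it held in eight of ten or more of these steps. With nothing added this step's barrier at M06-2X/def2-TZVP lies 2.4 kcal/mol from the one at ωB97M-V/def2-TZVP; the class's median brings it to 61.7 kcal/mol, which is 0.1 kcal/mol off: within the allowance. This step belongs to the 64 steps counted.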